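`N[C:3](=O)[CH2:8][C:1](O)=[O:2].[OH2:7]`

Start with what sits at the reacting atoms as drawn: C8 is a methylene carbon flanked by C3, the carbon of a primary amide group, and C1, the carbon of a carboxylic acid group, whose carbonyl oxygen is O2; the other molecule is water, O7 with H7 as one of its two hydrogens: `N[C:3](=O)[CH2:8][C:1](O)=[O:2].[OH2:7]>>N[C:3](=O)[C:1](O)([OH:2])[CH2:8][OH:7]`. The steps of one class all share one pattern of changing bonds between the same elements; in this step a carbon-carbon bond forms, a carbon-oxygen bond forms, a hydrogen-oxygen bond forms, a carbon-carbon bond breaks, a hydrogen-oxygen bond breaks and a carbon-oxygen double bond becomes a single bond; the members are steps that start from two molecules, taken from a public data set and computed anew. For the class it counts which bonds change and which of them share an atom, nothing else in the molecules; no member has more than 10 non-hydrogen atoms.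

Neither reactant has a ring, and nothing in the drawing carries a formal charge. On the carbon side, the C8-C3 bond breaks and a new C1-C3 bond joins the amide carbon directly to the acid carbon. On the water side, the O7-H7 bond breaks; O7 ends up in the new C8-O7 bond and H7 in the new O2-H7 bond. C1-O2 drops to a single bond. At the saddle point the reacting atoms form a ring of six atoms. New in the product: C1 is a saturated carbon bearing two hydroxyl groups, the amide carbon C3 and C8, and C8 is now a hydroxymethyl carbon with O7 on it.

Gas phase, electronic energies, barriers from the separated molecules; the geometries come from B3LYP-D3(BJ)/def2-SVP. This step's barrier is 84.0 kcal/mol at M06-2X/def2-TZVP and 83.4 kcal/mol at ωB97M-V/def2-TZVP: it moves by -0.6 kcal/mol. Eight of ten of the 33 steps of its class computed alike show a move between -0.8 kcal/mol and +0.6 kcal/mol, with a median of -0.2 kcal/mol: this step lies inside that span. In the median the class hardly moves, by -0.2 kcal/mol: what matters is the allowance; what carries over to a next step computed alike is the barrier at M06-2X/def2-TZVP plus the class's median, with an allowance of 0.8 kcal/mol, as an estimate of the barrier at ωB97M-V/def2-TZVP: of the steps counted, eight of ten or more bear that out. Left as it stands, this step's 84.0 kcal/mol at M06-2X/def2-TZVP lies 0.6 kcal/mol from its barrier at ωB97M-V/def2-TZVP; the class's median added gives a sum of 83.8 kcal/mol, 0.4 kcal/mol away: within the allowance. This step is itself among the 33 steps counted.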